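The 4-acetylphenyl member is `CC(=O)c1ccc([C:1]2=[C:6](Cl)[C:10](=[O:4])[C:8](=[O:9])[O:7]2)cc1>>CC(=O)c1ccc([C:1]([C:6](Cl)=[C:10]=[O:4])=[O:7])cc1.[C-:8]#[O+:9]`, and the chloro member is `Cl[C:1]1=[C:6](Cl)[C:10](=[O:4])[C:8](=[O:9])[O:7]1>>[O+:9]#[C-:8].Cl[C:1](=[O:7])[C:6](Cl)=[C:10]=[O:4]`. Taken from left to right as drawn, the one reaction is a loss of carbon monoxide from a furan-2,3-dione to an alpha-oxoketene and so is the other.

The two structures differ at one position: C1 carries a 4-acetylphenyl group in the 4-acetylphenyl member and a chlorine atom in the chloro member. The left-hand side of each reaction is one molecule, a five-membered ring. Its ring atoms run C1, C6, C10, C8 and O7, with a double bond between C1 and C6, O4 as a carbonyl oxygen on C10 and O9 as a carbonyl oxygen on C8. The right-hand side of each reaction is two molecules: carbon monoxide, made up of C8 and O9, and an open chain in which C1 bears O7 as a carbonyl oxygen and C6 is joined to C10 in a ketene unit ending in O4. In both members O7-C8 and C8-C10 break, and the ring is lost. O7-C1 rises to a double bond, C10-C6 rises to a double bond, and C8-O9 rises to a triple bond, while C6-C1 drops to a single bond. The changed group is bonded to C1 on both sides of each reaction. C1 is thus an atom whose bonds change, and it stands next to O7, one end of the breaking bond O7-C8. In the 4-acetylphenyl member, the acetyl group stands on the benzene ring carbon para to the carbon bonded to C1.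

The same structures, optimised at B3LYP-D3(BJ)/def2-SVP, are used for both kinds of energy, and the harmonic frequencies come from that level; a difference of 1.0 kcal/mol or less is too close to call; above that, the lower reaction energy is the more negative or less positive one; the level B3LYP-D3(BJ)/def2-SVP and the gas phase are common to the four reaction energies; for both members the reaction energy is taken between the separate, relaxed molecules of the two sides, right-hand side less left-hand side; each free energy is that of ideal gases at 1 atm and 298.15 K; where one molecule becomes two, vibration is traded for the free motion of a further molecule, and the entropy so gained puts the reaction energy in free energy below the electronic one. For the reaction energy in electronic energy the calculation returns 28.8 kcal/mol for the 4-acetylphenyl member and 11.8 kcal/mol for the chloro member: the chloro member is lower in reaction energy by 17.0 kcal/mol. The 4-acetylphenyl member has a reaction energy of 13.1 kcal/mol in free energy, the chloro member one of -3.6 kcal/mol; the two differ by 16.7 kcal/mol, with the chloro member the lower. The difference, the chloro member's reaction energy less the 4-acetylphenyl member's, is what a formal exchange would cost or give: the chloro member's reaction forwards together with the 4-acetylphenyl member's backwards. Between electronic energy and free energy the shifts in reaction energy are -15.7 kcal/mol for the 4-acetylphenyl member, -15.4 kcal/mol for the chloro member; that takes the difference from -17.0 kcal/mol to -16.7 kcal/mol: a change of 0.3 kcal/mol. From 235 reactions of this class 341 pairs were formed and counted: the median sizes are 15.7 kcal/mol for the shift of a reaction energy and 0.3 kcal/mol for the change of a difference; in eight pairs out of ten the change stays at 0.6 kcal/mol or less; 196 pairs can be ranked in electronic energy, and in free energy the ranking is unchanged in 188, reversed in none and lost, as too close, in 8; that count includes this pair. On a further pair from this class, no correction is applied: the difference in electronic energy is taken over in free energy, and eight times out of ten that misses by 0.6 kcal/mol or less; in 188 of the 196 ranked pairs the lower member stays the same; the 0.3 kcal/mol of a difference compares with 15.7 kcal/mol for a reaction energy on its own: at least double; agreement between the two settings is counted; the accuracy of the harmonic treatment is a separate matter. For this pair the rule is off by 0.3 kcal/mol, a miss within the 0.6 kcal/mol that covers eight pairs in ten; the chloro member stays the lower member, in electronic energy and in free energy.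

How often such an estimate holds was counted on some computed cases of the class; for further cases it may hold less often.

With the geometries unchanged, a better level, ωB97M-V/def2-TZVP, gives electronic reaction energies of +20.1 kcal/mol for the 4-acetylphenyl member and +6.9 kcal/mol for the chloro member.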